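I need two new bonds and two broken ones in `O=C[c:1]1nc[cH:6][n:4][n:2]1.CC(=O)c1ccc([C:7]#[CH:5])cc1>>CC(=O)c1ccc(-[c:7]2[c:1](C=O)nc[cH:6][cH:5]2)cc1.[N:4]#[N:2]`: C1-C7 and C6-C5 form, C1-N2 and N4-C6 break. I look at the triazine ring. It has six members, and N2 and N4 sit next to each other in it. C1 carries the formyl group. C6 carries a hydrogen. The alkyne ends in C5, which carries a hydrogen, and in C7, which carries the aryl ring with the acetyl group. C7 joins C1 and C5 joins C6, so a new six-membered ring closes. It holds one nitrogen. N2 and N4 leave the ring as dinitrogen, `N#N`. The other product is `CC(=O)c1ccc(-[c:7]2[cH:5][cH:6]cn[c:1]2C=O)cc1`, with the formyl group still on C1 and the aryl ring on C7.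

I commit to one set of structures: the saddle point and the minima on both sides as optimised at B3LYP-D3(BJ)/def2-SVP. As drawn, from left to right, this step is a Diels-Alder reaction of a triazine or pyridazine with an alkyne in which dinitrogen leaves in the same kinetic step. From the saddle point the path followed at this level leads down to the aromatic ring and dinitrogen and passes the bicyclic adduct's geometry without stopping at a minimum. Every other level here is a single point on those structures. Three questions stay open. How high is the barrier at each level? What reaction energy does each level give? How far does each barrier stand from the one at the geometry's own level?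

Now I need energies: energies are given in electronic energy at B3LYP-D3(BJ)/def2-SVP in the gas phase and a barrier is counted from the separated molecules, unless something else is named. The geometry's own level comes out with a 15.7 kcal/mol barrier in electronic energy above the separated molecules at B3LYP-D3(BJ)/def2-SVP in the gas phase. I keep the functional and change the basis set. A single point gives a 14.4 kcal/mol barrier in electronic energy above the separated molecules at B3LYP-D3(BJ)/6-31G(d)//B3LYP-D3(BJ)/def2-SVP in the gas phase. Another basis set brings an 18.8 kcal/mol barrier in electronic energy above the separated molecules at B3LYP-D3(BJ)/def2-TZVP//B3LYP-D3(BJ)/def2-SVP in the gas phase. Now I return to the basis set of the geometry and change the functional. That single point yields a 13.3 kcal/mol barrier in electronic energy above the separated molecules at PBE0-D3(BJ)/def2-SVP//B3LYP-D3(BJ)/def2-SVP in the gas phase. The last single point has a different functional and a different basis set, and the calculation arrives at a 23.0 kcal/mol barrier in electronic energy above the separated molecules at ωB97M-V/def2-TZVP//B3LYP-D3(BJ)/def2-SVP in the gas phase.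

Now the reaction energies, in the same order of levels. The calculation starts me with a reaction energy of -100.2 kcal/mol in electronic energy between the separate, relaxed molecules of the two sides at B3LYP-D3(BJ)/def2-SVP in the gas phase. The next single point gives a reaction energy of -100.3 kcal/mol in electronic energy between the separate, relaxed molecules of the two sides at B3LYP-D3(BJ)/6-31G(d)//B3LYP-D3(BJ)/def2-SVP in the gas phase. Then I have a reaction energy of -99.1 kcal/mol in electronic energy between the separate, relaxed molecules of the two sides at B3LYP-D3(BJ)/def2-TZVP//B3LYP-D3(BJ)/def2-SVP in the gas phase. The change of functional brings a reaction energy of -101.7 kcal/mol in electronic energy between the separate, relaxed molecules of the two sides at PBE0-D3(BJ)/def2-SVP//B3LYP-D3(BJ)/def2-SVP in the gas phase. The last one comes to a reaction energy of -102.1 kcal/mol in electronic energy between the separate, relaxed molecules of the two sides at ωB97M-V/def2-TZVP//B3LYP-D3(BJ)/def2-SVP in the gas phase.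

Now the distance of each barrier from the geometry's own level. I take the basis sets in turn. With B3LYP-D3(BJ)/def2-SVP as the reference, B3LYP-D3(BJ)/6-31G(d)//B3LYP-D3(BJ)/def2-SVP gives a barrier, counted from the separated molecules, that is 1.3 kcal/mol lower, in electronic energy in the gas phase. Likewise, with B3LYP-D3(BJ)/def2-SVP as the reference, B3LYP-D3(BJ)/def2-TZVP//B3LYP-D3(BJ)/def2-SVP gives a barrier, counted from the separated molecules, that is 3.1 kcal/mol higher, in electronic energy in the gas phase. On to the change of functional, where with B3LYP-D3(BJ)/def2-SVP as the reference, PBE0-D3(BJ)/def2-SVP//B3LYP-D3(BJ)/def2-SVP gives a barrier, counted from the separated molecules, that is 2.4 kcal/mol lower, in electronic energy in the gas phase. And for the last single point, with B3LYP-D3(BJ)/def2-SVP as the reference, ωB97M-V/def2-TZVP//B3LYP-D3(BJ)/def2-SVP gives a barrier, counted from the separated molecules, that is 7.3 kcal/mol higher, in electronic energy in the gas phase.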